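The question asks which bonds change in the step `C[C@H](OC[CH3:1])[CH:4]=[O:2]>>C[C@@H]1OC[CH2:1][C@H:4]1[OH:2]`, and what barrier it has in two kinds of calculation. The bonds to be made are C1-C4 and O2-H1, the bond to be broken is C1-H1, and C4-O2 drops to a single bond. Its class: steps of two public data sets, computed anew, in which bonds between the same elements form, break and change their order in the same pattern.

The reactant, `[CH3:1]CO[C@@H](C)[CH:4]=[O:2]`, is an open-chain aldehyde that carries an ethoxy group, a methyl group and one hydrogen on the carbon next to the carbonyl carbon. C4 is the carbonyl carbon: it bears O2 through the double bond, one hydrogen and that substituted carbon. O2 is the carbonyl oxygen and has no other neighbour. C1 is the end carbon of the ethoxy group, a methyl carbon with three hydrogens, H1 among them, and its one carbon neighbour is the methylene carbon attached to the ether oxygen. Along the chain, C1 and C4 are linked through three atoms: the methylene carbon, the ether oxygen and the substituted carbon. Both atoms of the aldehyde group are partners of C1 in this step: C4 takes C1 as a new carbon neighbour, and O2 takes H1 from it. All atoms are neutral as drawn, no other molecule enters, and reactant and product contain the same atoms. At the saddle point C1, C4, O2 and H1 form a ring of four atoms. The product, `C[C@@H]1OC[CH2:1][C@H:4]1[OH:2]`, has a new five-membered ring, a saturated cyclic ether closed by C1-C4, in which C1 is a ring methylene carbon with two hydrogens and C4 bears a hydroxyl group made of O2 and the former H1, one hydrogen and its two ring neighbours.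

Barriers from the minimum at the reactant end of the path, in electronic energy, in the gas phase, on geometries optimised at B3LYP-D3(BJ)/def2-SVP. This step's barrier is 78.0 kcal/mol at B3LYP/def2-SVP and 77.2 kcal/mol at B3LYP-D3(BJ)/def2-SVP: it moves by -0.8 kcal/mol. For that change the class's median is -0.5 kcal/mol over 95 steps computed alike; eight of ten lie between -1.4 kcal/mol and 0.0 kcal/mol; this step lies inside that span. The class's median move, -0.5 kcal/mol, is small: what counts on a next step of this class computed alike is the allowance: the barrier at B3LYP/def2-SVP with the median added came within 0.9 kcal/mol of the barrier at B3LYP-D3(BJ)/def2-SVP in eight of ten or more of these steps. For this step the sum is 77.5 kcal/mol and the barrier at B3LYP-D3(BJ)/def2-SVP 77.2 kcal/mol: 0.3 kcal/mol apart, within the allowance; with nothing added the two barriers lie 0.8 kcal/mol apart; this step is itself among the 95 steps counted.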